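`CC[N-:1]/[N+:8](C)=[N:5]/C.COC(=O)[CH:9]=[CH2:2]`

The bonds to make and to take down to single bonds are N5-C9, N1-C2, N5-N8 and C9-C2, all read off this drawing: `CC[N-:1]/[N+:8](C)=[N:5]/C.COC(=O)[CH:9]=[CH2:2]>>CC[N:1]1[N:8](C)[N:5](C)[C@@H:9](C(=O)OC)[CH2:2]1`. The step drawn here, read from left to right, is a 1,3-dipolar cycloaddition of an azimine to an alkene.

The left-hand molecule is an open chain of three nitrogens. N1, at one end, carries an ethyl group and the formal negative charge. N8, in the middle, carries a methyl group and the formal positive charge. N5, at the other end, carries a methyl group and is joined to N8 by a double bond, while N1 is joined to N8 by a single bond. The partner is methyl acrylate. C2 is its bare methylene end, with two hydrogens, and C9 is the alkene carbon that holds one hydrogen and the methyl ester group.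

Two new bonds have to form, and each end of the nitrogen chain takes one alkene carbon. N5 bonds to C9, the carbon with the ester group, so N5-C9 forms. N1 bonds to the methylene end, so N1-C2 forms. N5-N8 drops to a single bond, and C9-C2 drops to a single bond. N1-N8 is drawn as a single bond on both sides of the arrow. Nothing leaves: every atom of both molecules stays in the product.

The transition state computed here is the endo one, with the ester carbonyl group s-cis to the C9-C2 double bond and the five reacting atoms N1, N8, N5, C9 and C2 in a ring.

The product has a new saturated ring of five atoms, three nitrogens in a row and two carbons, and the formal charges are gone. C9 is now a stereocentre, bearing the ester group, one hydrogen, N5 and C2.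

Gas phase, electronic energies, barriers from the separated molecules; the geometries come from B3LYP-D3(BJ)/def2-SVP. The barrier of this step: 8.8 kcal/mol at B3LYP-D3(BJ)/def2-SVP; 14.5 kcal/mol at ωB97M-V/def2-TZVP; the move, +5.7 kcal/mol. The 162 steps of its class computed alike show +7.6 kcal/mol in the median for that change, eight of ten between +5.4 kcal/mol and +9.4 kcal/mol: this step lies inside that span. The barrier at B3LYP-D3(BJ)/def2-SVP with the class's median added came within 2.2 kcal/mol of the barrier at ωB97M-V/def2-TZVP in eight of ten or more of these steps: allow for as much on a next step of the class. On this step itself 8.8 kcal/mol with the median added gives 16.4 kcal/mol, 1.9 kcal/mol from the 14.5 kcal/mol at ωB97M-V/def2-TZVP: within that allowance; without the median added the miss is 5.7 kcal/mol; this step is one of the 162 steps counted.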